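Let us put the molecule on the board and read it as drawn: `C/[CH:5]=[CH:1]/[CH2:4][O:8]/[CH:7]=[CH:3]\Cc1ccccc1`. Two different carbons flank the oxygen O8. On one side stands C4, a methylene, joined to C1, and C1 is doubly bonded to C5, which carries a methyl group. On the other side stands C7, doubly bonded to C3, and C3 carries a benzyl group. Counting along the chain from C3 through C7, O8, C4 and C1 to C5 gives six atoms, with a substituent at each end. The methyl group and C4 lie trans across C1-C5, and the benzyl group and O8 lie cis across C3-C7.

We write the whole change as `C/[CH:5]=[CH:1]/[CH2:4][O:8]/[CH:7]=[CH:3]\Cc1ccccc1>>C[C@@H:5]([CH:1]=[CH2:4])[C@H:3](Cc1ccccc1)[CH:7]=[O:8]`. C3-C5 forms and O8-C4 breaks. C7-O8 rises to a double bond, C4-C1 rises to a double bond, and C3-C7 and C1-C5 each drop to a single bond. Both paths make and break these same bonds. The fork lies elsewhere: at the transition state the reacting atoms form a ring of six atoms, and one path goes through a chair and the other through a boat. The chair path ends at `[CH2:4]=[CH:1][C@H:5](C)[C@@H:3]([CH:7]=[O:8])Cc1ccccc1` and the boat path at `[CH2:4]=[CH:1][C@@H:5](C)[C@@H:3]([CH:7]=[O:8])Cc1ccccc1`, two products that differ in their configuration at C5.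

The forecaster reasoned that the chair would be the natural fold for an open chain like this one. It thought that the boat would eclipse C1 and C7, while the chair would keep everything staggered. The forecaster argued that the methyl group on C5 would sit pseudoequatorial in the chair at no penalty. The forecaster reasoned that the cis benzyl group on C3 would have to go pseudoaxial in the chair, and that this would raise the chair a little. It judged that the boat would recover part of its disadvantage, mistakenly taking that benzyl group to be pseudoequatorial there, though the cis double bond holds it pseudoaxial in the boat as well. The forecaster judged that the eclipsing penalty would outweigh the pseudoaxial one. The forecaster expected that the chair path would have the lower barrier, and that the cis benzyl group would compress the gap from that of the unsubstituted case.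

Here the level is ωB97M-V/def2-TZVP//B3LYP-D3(BJ)/def2-SVP in the gas phase, energies are told in electronic energy and a barrier is measured from the reactant at its lowest located minimum, save where something else is named. The blind forecast that the chair path would have the lower barrier holds: the barrier in electronic energy above the reactant at its lowest located minimum at ωB97M-V/def2-TZVP//B3LYP-D3(BJ)/def2-SVP in the gas phase on the boat path, 36.1 kcal/mol, is higher than that on the chair path, 31.3 kcal/mol. On the size of the gap, the blind forecast of 3.5 kcal/mol for the gap by which the chair path would lie below the other, both barriers taken in electronic energy above the reactant at its lowest located minimum at ωB97M-V/def2-TZVP//B3LYP-D3(BJ)/def2-SVP in the gas phase, came out 1.3 kcal/mol too small, which counts as a hit.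

Setting the two barriers side by side, the barrier in electronic energy above the reactant at its lowest located minimum at ωB97M-V/def2-TZVP//B3LYP-D3(BJ)/def2-SVP in the gas phase of the chair path lies 4.8 kcal/mol below that of the boat path, and the chair path is favoured over the boat path, of the paths computed. Now the products: the reaction energy in electronic energy between the reactant and the product, each at its lowest located minimum at ωB97M-V/def2-TZVP//B3LYP-D3(BJ)/def2-SVP in the gas phase on the boat path, -15.7 kcal/mol, and that on the chair path, -15.8 kcal/mol, are about the same.

To follow the bonds to the saddle points we need a yardstick: bond orders are Wiberg bond orders in the IAO basis, at B3LYP-D3(BJ)/def2-SVP. We begin with the position on the path, where the transition state is central in both paths. The two paths are about the same in the mean share of their change in bond order that the two forming and breaking bonds have made and the share of its change in bond order that C3-C5 has made, all at the transition state. What differs is the breaking bond: the share of its change in bond order that O8-C4 has made at the chair transition state, 59%, is smaller than that at the boat transition state, 65%. Within each structure we set the two drawn bonds side by side: at the chair transition state, O8-C4 is further along than C3-C5, and at the boat transition state, C3-C5 is less advanced than O8-C4. Synchronicity comes next: the synchronicity at the chair transition state, 0.66, is larger than that at the boat transition state, 0.57. Finally, a second pair of barriers goes on the board: the barrier in electronic energy above the reactant at its lowest located minimum at B3LYP-D3(BJ)/def2-SVP in the gas phase on the boat path, 29.4 kcal/mol, is higher than that on the chair path, 25.5 kcal/mol.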